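Look at what sits on the reacting atoms in this drawing: `CC(=O)[CH:6]=[N+:9]=[N-:8].[CH2:7]=[S:5]>>CC(=O)[C@@H:6]1[N:9]=[N:8][CH2:7][S:5]1`. What do you see at C6? It carries one hydrogen and an acetyl group, so a carbonyl carbon stands directly next to C6, with a methyl group on its other side. C6 is doubly bonded to N9. N9 carries a formal positive charge and is doubly bonded to N8, and N8 carries a formal negative charge and bears no further group. And the other molecule? C7 has two hydrogens and is doubly bonded to S5, and S5 bears no further group. Apart from hydrogens, then, the acetyl group is the one substituent on any of the five reacting atoms.

The step drawn here, read from left to right, is a 1,3-dipolar cycloaddition of a diazo compound to a thiocarbonyl group.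

Now, which bonds change? Two bonds form, and each links one molecule to the other. C6-S5 is a new bond, joining the carbon that carries the acetyl group to the sulfur. N8-C7 is the other new bond, joining the end nitrogen to the methylene carbon. What happens to the double bonds at these atoms? C6-N9 drops to a single bond, and S5-C7 drops to a single bond. Between N9 and N8 the drawing shows a double bond on both sides of the arrow, and the formal charges of the diazo compound are gone from the right-hand side.

What do you get there? You get one molecule with a five-membered ring, running from S5 through C6, N9, N8 and C7 and back to S5. C6 is now a stereocentre, bonded to S5, to N9, to its hydrogen and to the acetyl group, which comes through the step as drawn on the left. C7 still has its two hydrogens and is bonded to N8 and to S5. And between the two ends of the path? At the saddle point the reacting atoms form a ring of five atoms, with the carbonyl of the acetyl group s-cis to the C6-N9 bond.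

A bond's progress is the share made of its change in Wiberg bond order from end to end of the path; the energies, electronic, in the gas phase, at B3LYP-D3(BJ)/def2-SVP, count from the complex of the two partners.

The step has a barrier of 9.0 kcal/mol and a reaction energy of -18.5 kcal/mol.

At the saddle point C6-S5 measures 2.45 Å (bond order 0.34) and N8-C7 measures 2.14 Å (bond order 0.38).

The 49 steps of its class, computed alike, have a median of 31% for how far the two forming bonds have come at the saddle point, and eight of ten lie between 27% and 37%; here it is 36% on the mean: this step lies at the upper edge of that span, within a point of its end.

Halved at the median of their reaction energies, -23.1 kcal/mol, these steps show a median of 28% at the saddle points of the more downhill half and of 36% in the other half: in this class the bonds have come less far at the saddle points of the more downhill steps; this step is of the less downhill half.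

Three classes computed alike, in the order of their median reaction energies, each with that median and with the median of how far the bonds have come at its saddle points: a 1,3-dipolar cycloaddition of a nitrone to an alkyne, 229 steps: -43.2 kcal/mol, 31%; this step's class, 49 steps: -23.1 kcal/mol, 31%; a four-centre elimination of a hydrogen halide, 60 steps: +14.1 kcal/mol, 50%.

In this step's class the bonds have come within 6 points of the class's median in eight of ten or more of the steps: so much to allow for on a next step of the class; less far the more downhill that next step is. With the geometries unchanged, a better level, ωB97M-V/def2-TZVP, gives this step a reaction energy of -26.1 kcal/mol. At ωB97M-V/def2-TZVP the median reaction energy for this step's class would be about -31 kcal/mol in place of -23.1 kcal/mol.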